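Start at the reactant end of the path, where the two molecules are still intact and no bond has begun to change; the whole step as drawn is `C1CC1[N+:7](=[CH2:9])[O-:8].N#C[C:2](C#N)=[CH2:6]>>N#C[C:2]1(C#N)[O:8][N:7](C2CC2)[CH2:9][CH2:6]1`. The step drawn here, read from left to right, is a 1,3-dipolar cycloaddition of a nitrone to an alkene.

Take the nitrone on its own, `C1CC1[N+:7](=[CH2:9])[O-:8]`. N7 is the atom to read from. It carries the formal positive charge and has three neighbours: C9 through a double bond, O8 through a single bond, and a cyclopropyl group through a single bond. O8 carries the formal negative charge and has no other neighbour. C9 is a bare methylene end with two hydrogens. So the reacting stretch of this molecule is the row C9, N7, O8, and the cyclopropyl group sits directly on its central atom. That three-carbon ring stays as drawn in the product.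

Now the alkene, `N#C[C:2](C#N)=[CH2:6]`. C2 and C6 share the double bond. C6 is again a bare methylene end with two hydrogens. C2 has no hydrogen and bears two cyano groups, so both of them sit directly on a reacting atom.

Note to self: read the pairing off the product, `N#C[C:2]1(C#N)[O:8][N:7](C2CC2)[CH2:9][CH2:6]1`. Two bonds form. C9-C6 is a new bond joining the two methylene ends. O8-C2 is a new bond joining the oxygen to the carbon with the cyano groups. C9-N7 drops to a single bond. C6-C2 drops to a single bond. N7 and O8 stay joined, drawn with a single line on both sides, and nothing breaks in the drawing. The formal charges on N7 and O8 are gone from the product. N7 ends up with three single bonds, to O8, to C9 and to the cyclopropyl group. C2 ends up with four neighbours: O8, C6 and the carbons of its two cyano groups. C9 and C6 are now two linked methylene units, and the atoms C2, O8, N7, C9 and C6 close up into the ring of the product. At the saddle point these reacting atoms form a ring of five atoms.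

A bond's progress is the share made of its change in Wiberg bond order from end to end of the path; the energies, electronic, in the gas phase, at B3LYP-D3(BJ)/def2-SVP, count from the complex of the two partners. This step's barrier is 5.8 kcal/mol and its reaction energy -11.7 kcal/mol. At the saddle point C9-C6 measures 2.02 Å (bond order 0.48) and O8-C2 measures 2.53 Å (bond order 0.16). There the two forming bonds have come 30% of their way on the mean; in its class, 415 steps computed alike, the median is 39% and eight of ten lie between 30% and 42%: this step lies at the lower edge of that span, within a point of its end. Up to a reaction energy of -20.9 kcal/mol, their median, these steps make up the more downhill half, with saddle points at a median of 37%; the other half at 41%: in this class the bonds have come less far at the saddle points of the more downhill steps; this step is of the less downhill half. Beside two other classes computed alike, from the most downhill on, each with its median reaction energy and the median of how far the bonds have come at its saddle points: 274 steps of the kind a retro-Diels-Alder loss of dinitrogen from a 3,6-dihydropyridazine to a diene: -31.5 kcal/mol, 38%; this step's own class, 415 steps: -20.9 kcal/mol, 39%; 333 steps of the kind a cheletropic loss of carbon monoxide from a cyclic ketone to a diene: +28.4 kcal/mol, 58%. On a next step of this step's class allow for 9 points to either side of the class's median: eight of ten or more of its steps lie within that; less far the more downhill that next step is.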